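`[CH:8]#[N+:9][S-:5].C[C:7](C)=[CH:2]c1ccc(Br)cc1`

What does the group on C2 do to the barrier of this ring closure, and where does it show at the transition state? Let us draw the first reaction on the board: `[CH:8]#[N+:9][S-:5].C[C:7](C)=[CH:2]c1ccc(Br)cc1>>C[C:7]1(C)[CH:8]=[N:9][S:5][C@@H:2]1c1ccc(Br)cc1`. The partner `[CH:8]#[N+:9][S-:5]` meets the alkene `C[C:7](C)=[CH:2]c1ccc(Br)cc1`, and the product `C[C:7]1(C)[CH:8]=[N:9][S:5][C@@H:2]1c1ccc(Br)cc1` carries a ring of five atoms. Two bonds form, C8-C7 and S5-C2, while C7-C2 drops to a single bond and C8-N9 drops to a double bond.

Now we write the second reaction beneath it: `[CH:8]#[N+:9][S-:5].C[C:7](C)=[CH:2]C=O>>C[C:7]1(C)[CH:8]=[N:9][S:5][C@@H:2]1C=O`. Everything stays in place except one group: the 4-bromophenyl group on C2 becomes a formyl group. That group stands directly on a reacting atom, C2, the carbon that gains the new bond to S5. C7, the other alkene carbon, is its neighbour. We put our questions on the board. How high is the barrier in each member? What happens to S5-C2, the bond at the changed atom? What happens to C8-C7, one atom along?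

Before any energy, we agree on the bookkeeping: barriers are counted from the separated molecules; unless something else is named they are given in electronic energy, in the gas phase, at ωB97M-V/def2-TZVP//B3LYP-D3(BJ)/def2-SVP. In the calculation, from the formyl member to the 4-bromophenyl member the barrier in electronic energy above the separated molecules at ωB97M-V/def2-TZVP//B3LYP-D3(BJ)/def2-SVP in the gas phase goes up by 2.8 kcal/mol, from 9.2 kcal/mol to 12.0 kcal/mol.

For the transition states we also agree on terms: the bond orders are of Wiberg's kind, in the IAO basis and the charges are IAO charges, at B3LYP-D3(BJ)/def2-SVP. We begin at the changed atom, with the S5-C2 distance: S5-C2 at the transition state of the formyl member, 2.89 Å, is shorter than that bond at the transition state of the 4-bromophenyl member, 2.96 Å. Then we move one atom along, to the C8-C7 distance: C8-C7 at the transition state of the formyl member, 2.17 Å, and that bond at the transition state of the 4-bromophenyl member, 2.19 Å, are about the same. As for where these saddle points stand on the path, the transition state is early in both members.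

Next we look at the charges, atom by atom, on the carbon that carries the group: the charge on C2 at the transition state of the formyl member, -0.19 e, is more negative than that at the transition state of the 4-bromophenyl member, -0.13 e. The other end of the new bond is S5, and there the charge on S5 at the transition state of the 4-bromophenyl member, 0.00 e, is more negative than that at the transition state of the formyl member, 0.07 e. At the neighbouring carbon, the charge on C7 at the transition state of the 4-bromophenyl member, 0.02 e, is more negative than that at the transition state of the formyl member, 0.05 e.

Where does each step end? In the computed energies, the reaction energy in electronic energy between the separate, relaxed molecules of the two sides at ωB97M-V/def2-TZVP//B3LYP-D3(BJ)/def2-SVP in the gas phase for the formyl member, -49.1 kcal/mol, is higher than that for the 4-bromophenyl member, -51.2 kcal/mol. We can also write a second pair of barriers on the board: the barrier in electronic energy above the separated molecules at B3LYP-D3(BJ)/def2-SVP in the gas phase for the formyl member, 4.2 kcal/mol, is lower than that for the 4-bromophenyl member, 6.1 kcal/mol.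

Does the barrier go along with the S5-C2 distance at the transition state?

In this pair the lower barrier in electronic energy above the separated molecules at ωB97M-V/def2-TZVP//B3LYP-D3(BJ)/def2-SVP in the gas phase goes with the shorter S5-C2 distance at the transition state.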